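`C[Si](C)(C)C/C=[C:2]1\[CH2:6][C:9](=O)[O:8]1`

Bonds to break and make lie among C2, C6, O8 and C9 in `C[Si](C)(C)C/C=[C:2]1\[CH2:6][C:9](=O)[O:8]1>>C[Si](C)(C)CC=[C:2]=[O:8].O=[C:9]=[CH2:6]`. As drawn, from left to right, this step is a [2+2] cycloreversion of a 4-alkylidene beta-lactone to two ketenes. Left side: `C[Si](C)(C)C/C=[C:2]1\[CH2:6][C:9](=O)[O:8]1` is a four-membered ring of C2, C6, C9 and O8. C2 is doubly bonded to a carbon outside the ring, and that carbon bears one hydrogen and a methylene group carrying the trimethylsilyl group. C6 is a ring methylene joining C2 to C9. C9 is the lactone carbonyl carbon, with its own oxygen outside the ring, and O8 links C9 to C2. Two ring bonds break, C6-C2 and C9-O8, and they stand opposite each other in the ring. No pair of atoms gets a bond it lacked on the left. C6-C9 rises to a double bond, and O8-C2 rises to a double bond. Right side: `C[Si](C)(C)CC=[C:2]=[O:8]` is the substituted ketene, with C2 doubly bonded to O8 and to the carbon that holds the trimethylsilylmethyl group. `[CH2:6]=[C:9]=O` is the second ketene, with C9 doubly bonded to C6 and to its carbonyl oxygen, and C6 is a methylene end. Electronic energies in the gas phase are used throughout; the geometries come from B3LYP-D3(BJ)/def2-SVP and stay the same at both levels; by reaction energy is meant the difference between the separate, relaxed molecules of the two sides. The reaction energy of this step is 30.1 kcal/mol at B3LYP-D3(BJ)/def2-SVP, 24.0 kcal/mol at B3LYP-D3(BJ)/def2-TZVP, a shift of -6.1 kcal/mol. Over 54 counted steps of this class, the shift has a median of -6.3 kcal/mol, eight of ten from -7.4 kcal/mol to -6.0 kcal/mol; this step, one of those counted, lies inside that span. On a further step of the class, take 6.3 kcal/mol off the value at B3LYP-D3(BJ)/def2-SVP, and the result estimates its reaction energy at B3LYP-D3(BJ)/def2-TZVP, usually to within 1.1 kcal/mol, that span's farthest reach from its median; the margin tells how well the one level can stand in for the other in this class, not how accurate either is. Applied to this step, the rule turns 30.1 kcal/mol into 23.8 kcal/mol (less 6.3 kcal/mol); at B3LYP-D3(BJ)/def2-TZVP the calculation gives 24.0 kcal/mol, 0.2 kcal/mol away, inside the margin.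

How often such an estimate holds was counted on some computed cases of the class; for further cases it may hold less often.

This step's reaction energy is better taken from ωB97M-V/def2-TZVP, which on the same geometries gives +29.9 kcal/mol.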